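Which bonds have to be made and broken in `CC(C)O[C:4](=[O:2])[CH:9]=[C:1]=[O:10].[CH:3]#[CH:7]>>CC(C)O[c:4]1[o:2][cH:3][cH:7][c:1](=[O:10])[cH:9]1`?

As drawn, from left to right, this step is a [4+2] cycloaddition of an alpha-oxoketene with an alkyne to a 4H-pyran-4-one.

Two bonds form: O2-C3 and C1-C7. The drawing marks none as broken outright.

What are the two molecules on the left? One is the alpha-oxoketene. In it C1 is the ketene carbon, double-bonded to both O10 and C9. C9 carries one hydrogen and is joined by a single bond to C4. C4 is the ester carbon, with O2 as its carbonyl oxygen and an isopropoxy group as its other substituent. The other molecule is ethyne: C3 and C7 joined by a triple bond, with one hydrogen on each carbon.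

What stands on the right? One molecule, with a six-membered ring. Round that ring run O2, C3, C7, C1, C9 and C4, and O2 is its one ring oxygen. C1 bears O10 as a ring carbonyl, and C4 bears the isopropoxy group.

Which of the old bonds change in the drawing? O2-C4 drops to a single bond, and C9-C1 drops to a single bond. C4-C9 rises to a double bond. C3-C7 is a double bond in the product.

By reaction energy is meant the difference between the separate, relaxed molecules of the two sides; both levels are run on one set of geometries, from B3LYP-D3(BJ)/def2-SVP; all energies are electronic energies in the gas phase. At B3LYP-D3(BJ)/def2-SVP this step's reaction energy is -50.0 kcal/mol; at ωB97M-V/def2-TZVP it is -43.9 kcal/mol: the reaction energy shifts by +6.1 kcal/mol. For this class (277 counted steps), shifts run from +4.5 kcal/mol to +7.2 kcal/mol in eight cases of ten, with a median of +6.0 kcal/mol; this step, one of those counted, lies inside that span. With a further step of this class in hand, its reaction energy at B3LYP-D3(BJ)/def2-SVP plus 6.0 kcal/mol stands for the one at ωB97M-V/def2-TZVP, give or take 1.5 kcal/mol (how far that span reaches from its median); the margin is on the shift between the two levels alone, not on how accurate either level is. Worked on this step, -50.0 kcal/mol plus 6.0 kcal/mol makes -44.0 kcal/mol; at ωB97M-V/def2-TZVP the calculation gives -43.9 kcal/mol; the difference, 0.1 kcal/mol, is inside the margin.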